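`COC[C:9](C1CCCC1)=[O+:8][BH3-:5]`

Start with what the drawing gives you. The reacting carbon is C9. Besides its oxygen it carries two groups: a cyclopentyl ring and a methoxymethyl group, joined to C9 through its methylene end. C9 is double-bonded to O8, and O8 has a formal plus charge. O8 is also joined to B5, which has a formal minus charge. B5 holds three hydrogens, and one of them is named H5. That is the hydrogen to watch.

Here is the step as drawn, from left to right: `COC[C:9](C1CCCC1)=[O+:8][BH3-:5]>>COC[C@@H:9](C1CCCC1)[O:8][BH2:5]`.

As drawn, from left to right, this step is a hydride shift from boron to carbon in the Lewis adduct of a borane and a carbonyl compound.

Now compare the two sides, and you can read off what has to happen. On the right, the former H5 sits on C9, and B5 keeps two hydrogens. So the bond H5-C9 forms and the bond B5-H5 breaks. C9 now holds four different groups: the former H5, O8, the ring and the methoxymethyl group. The carbon-oxygen bond C9-O8 drops to a single bond, and you will find no formal charges on the right. O8 stays joined to both C9 and B5.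

The drawing tells you which bonds change, but it gives you no heights and no places on the path. For those we turn to the calculation, and we walk the path from the reactant end. Two conventions come with it. Unless something else is named, an energy here is an electronic energy at B3LYP-D3(BJ)/def2-SVP in the gas phase and a barrier is counted from the minimum at the reactant end of the path. The bond orders are of Wiberg's kind, in the IAO basis.

Where along the path does the transition state lie? The transition state comes at 3% of the stretch of the path in which the bonds change.

Now take the two bonds to H5. At 3% of the stretch of the path in which the bonds change, the electronic energy at B3LYP-D3(BJ)/def2-SVP in the gas phase is 17.2 kcal/mol above the minimum at the reactant end of the path, with H5-C9 at 2.08 Å (bond order 0.06), B5-H5 at 1.24 Å (0.88).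

How high is the climb? The calculation finds a barrier of 17.2 kcal/mol at B3LYP-D3(BJ)/def2-SVP in the gas phase, in electronic energy, above the minimum at the reactant end of the path. Alongside it stands a barrier of 15.6 kcal/mol at ωB97M-V/def2-TZVP//B3LYP-D3(BJ)/def2-SVP in the gas phase, in electronic energy, above the minimum at the reactant end of the path.

And how far have these two bonds moved, by bond order, at the transition state? The two forming and breaking bonds have made 7% of their change in bond order at the transition state, on average: by that measure (under 40% early, over 60% late) it is early; where it lies on the way, in per cent of the stretch, is another measure.

Along the path the bonds change in one stage.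

Where does the energy stand at the close of that stretch, and what has become of the two bonds to H5? At 100% of the stretch of the path in which the bonds change, the electronic energy at B3LYP-D3(BJ)/def2-SVP in the gas phase is 7.9 kcal/mol below the minimum at the reactant end of the path, with H5-C9 at 1.12 Å (bond order 0.87), B5-H5 at 2.01 Å (0.04).

At 100% of that stretch the path is not yet at its end: the energy there lies 24.9 kcal/mol above the minimum at the product end of the path. The calculation gives a reaction energy of -32.8 kcal/mol at B3LYP-D3(BJ)/def2-SVP in the gas phase, in electronic energy, between the minima at the two ends of the path.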